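Look at the ring as drawn in `COC(=O)[C:10]1=[C:5](Cl)[N:8](C)[C:2](=[O:6])[C:9]1=[O:7]`. It has five atoms: N8 with its methyl group, the carbonyl carbon C2, the ketone carbon C9, C10 with the ester group, and C5 with a chlorine. The second member, `COC(=O)[C:10]1=[C:5](OC)[N:8](C)[C:2](=[O:6])[C:9]1=[O:7]`, is the same molecule with a methoxy group on C5 in place of the chlorine. C2 sits between N8 and C9, and it carries O6.

The step pulls C2 out of the ring as carbon monoxide: N8-C2 and C2-C9 break, C2-O6 rises to a triple bond, N8-C5 rises to a double bond, C10-C5 drops to a single bond, and C9-C10 rises to a double bond. What stays behind is an open chain with a ketene at C9 and an imine at C5. The group that varies stands on C5. That atom loses no bond of its own, yet two of its ring bonds change order, and it is bonded to N8, one end of a bond that breaks.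

From the structures the forecaster reasoned that a methoxy group would push electron density through C5 and C10 into the ester and the ring ketone. It thought that this would hold the methoxy reactant firmly in its conjugated framework. The forecaster expected chlorine to donate less and to pull on electrons inductively, which would leave the chloro reactant less settled. It reasoned that the methoxy member would lose this donation as the ring opened and that the gain in the product would arrive mostly past the transition state. The forecaster concluded that the chloro member would have the lower barrier, and it guessed the size of the gap.

The level is ωB97M-V/def2-TZVP//B3LYP-D3(BJ)/def2-SVP in the gas phase and the energies are given in electronic energy, unless something else is named; a barrier is counted from the reactant at its lowest located minimum. The blind forecast that the chloro member would have the lower barrier holds: the barrier in electronic energy above the reactant at its lowest located minimum at ωB97M-V/def2-TZVP//B3LYP-D3(BJ)/def2-SVP in the gas phase for the methoxy member, 43.3 kcal/mol, is higher than that for the chloro member, 39.8 kcal/mol. As to the size of the gap, the blind forecast of 2.5 kcal/mol for the gap by which the chloro member would lie below the other, both barriers taken in electronic energy above the reactant at its lowest located minimum at ωB97M-V/def2-TZVP//B3LYP-D3(BJ)/def2-SVP in the gas phase, came out 1.0 kcal/mol too small, which counts as a hit. In the calculation, with the chlorine swapped for methoxy on C5, the barrier in electronic energy above the reactant at its lowest located minimum at ωB97M-V/def2-TZVP//B3LYP-D3(BJ)/def2-SVP in the gas phase of the methoxy member lies 3.5 kcal/mol above that of the chloro member.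

Now to the transition states, one bond at a time. The charges are IAO charges and the bond orders are of Wiberg's kind, in the IAO basis, at B3LYP-D3(BJ)/def2-SVP. The group on C5 stands next to N8. The bond to ask about is N8-C2, and then C2-C9, which joins the leaving carbon to the ketone carbon. The calculation has lengths of 2.10 Å for N8-C2 and 2.18 Å for C2-C9 at the transition state of the chloro member, beside lengths of 2.12 Å for N8-C2 and 2.26 Å for C2-C9 at the transition state of the methoxy member. Setting the two members side by side, the two members are about the same in the N8-C2 distance and the charge on C9, all at the transition state. For the bond to the ketone carbon, C2-C9 at the transition state of the chloro member, 2.18 Å, is shorter than that bond at the transition state of the methoxy member, 2.26 Å.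

Then the charges at the two ends of N8-C2. The charge on N8 at the transition state of the chloro member, -0.22 e, is more positive than that at the transition state of the methoxy member, -0.27 e, and the charge on C2 at the transition state of the chloro member, 0.21 e, is more positive than that at the transition state of the methoxy member, 0.18 e. As for the place of the saddle point on the path, the transition state is late in both members. At the end of the step, the reaction energy in electronic energy between the separate, relaxed molecules of the two sides at ωB97M-V/def2-TZVP//B3LYP-D3(BJ)/def2-SVP in the gas phase for the chloro member, 24.3 kcal/mol, is lower than that for the methoxy member, 30.4 kcal/mol.

Does the barrier go along with the C2-C9 distance at the transition state?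

In this pair the lower barrier in electronic energy above the reactant at its lowest located minimum at ωB97M-V/def2-TZVP//B3LYP-D3(BJ)/def2-SVP in the gas phase goes with the shorter C2-C9 distance at the transition state.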